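On seeing the structures, the forecaster thought of an insertion that should cost a great deal of energy. The reactants are the imine `[NH:4]=[CH2:6]` and the carbonyl compound `NN(N)[C:2](=O)[NH2:8]`, and the product is the single molecule `NN(N)[C:2](=O)[CH2:6][NH:4][NH2:8]`.

What has to change between these drawings? C6-C2 forms and N4-N8 forms, while C2-N8 breaks. In the imine C6 and N4 share a double bond, and in the product they share a single one. The four reacting atoms form a ring of four atoms at the transition state.

What did the forecaster make of that ring? The forecaster reasoned that four electrons moving around four centres between closed-shell partners should be electronically unfavourable. It reasoned that neither a catalyst nor a proton relay would ease the exchange.

How did the forecaster judge the match of the two partners? The forecaster argued that the polarity would be mismatched at both new contacts. In the forecaster's view the electrophilic end of the imine would have to bond to an electrophilic carbonyl carbon. The forecaster pictured two nitrogen atoms that would each bring a lone pair to the other contact, and it reasoned that this contact would stay repulsive until late.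

Where did that leave the barrier and the geometry? The forecaster concluded that the mismatch and an energy-consuming direction should keep the barrier high. The forecaster expected the carbon-carbon contact to be the shorter of the two forming contacts. The forecaster judged that an energy-consuming step with a developed carbon-carbon bond should have a late transition state.

The energies are electronic energies at B3LYP-D3/TZVP in the gas phase, each side as the set optimised it, each molecule on its own: the energies and the saddle point come from the RGD1 data set, which assigned the saddle point to this reaction with a trained classifier and reports no path followed from it at a DFT level. Ours are the bond orders (Wiberg, IAO basis) and the IAO charges, at B3LYP-D3(BJ)/def2-SVP on the set's geometries.

How long are the changing bonds at the saddle point? The optimised structure has a C6-C2 distance of 1.81 Å at the transition state. For this carbon-carbon contact, the forecast of 1.90 Å for C6-C2 came out 0.09 Å too long, which counts as a hit.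

And the contact between the two nitrogen atoms? Here the geometry shows an N4-N8 distance of 1.96 Å. The forecast of 2.00 Å for N4-N8 came out 0.04 Å too long, which counts as a hit. The bond to the amino group appears with a C2-N8 distance of 1.53 Å.

What do the bond orders say about the same picture? The analysis assigns a C6-C2 bond order of 0.56 and an N4-N8 bond order of 0.49. The breaking bond keeps a C2-N8 bond order of 0.85, and the imine bond has a C6-N4 bond order of 1.28.

How far has each bond come? In shares of the change between reactant and product, C6-C2 has made 59% of its change in bond order, and N4-N8 has made 47% of its change in bond order. For the breaking bond, C2-N8 has made 28% of its change in bond order. At the transition state, C2-N8 is less advanced than C6-C2, and N4-N8 is further along than C2-N8 at the transition state.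

What does this amount to for the ring of reacting atoms? On the average, the three forming and breaking bonds have made 45% of their change in bond order on average at the transition state. The same analysis yields a synchronicity of 0.81 at the transition state. As to where the saddle point stands between the two sides, the blind forecast that the transition state would be late does not hold: the saddle point is central.

How do the two sides compare in energy? The calculation finds a 15.5 kcal/mol reaction energy. The way back has a reverse barrier of 65.7 kcal/mol above the product.

How high is the climb in the forward direction? It comes out as an 81.2 kcal/mol barrier above the separate reactants. On that height, the blind forecast of 88.0 kcal/mol for the barrier came out 6.8 kcal/mol too high.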